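What has to happen in `COC(=O)[c:6]1c(=O)o[cH:4][cH:2][cH:7]1.CS/[CH:5]=[CH:1]/C>>COC(=O)[C@@:6]12C(=O)O[C@@H:4]([CH:2]=[CH:7]1)[C@H:1](C)[C@H:5]2SC`? Two bonds have to be made, C6-C5 and C4-C1, and nothing is drawn as broken. Is that the whole account of the bonds? It is not, since the drawing also asks something of the bonds that stay. C5-C1 drops to a single bond. In the pyrone ring, C6-C7 and C2-C4 each drop to a single bond, and C7-C2 rises to a double bond.

What does each new bond join? C6 carries the ester group and is bonded to the ring carbonyl carbon, and C4 is bonded to the ring oxygen. On the other partner, C5 carries the methylthio group and C1 the methyl group. The step drawn here, read from left to right, is a Diels-Alder reaction of a 2-pyrone with an alkene.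

What has to be settled before any energy can be read? The terms on which it is given. The level is B3LYP-D3(BJ)/def2-SVP in the gas phase and the energies are given in electronic energy, unless something else is named; a barrier is counted from the separated molecules. The saddle point and the minima on both sides were optimised at this level, and each of the other levels here is a single point on those geometries.

Three questions stay open. What does each other level do to the barrier at this saddle point, and in which direction? How high does the barrier stand at each level? What becomes of the reaction energy?

With both functional and basis set exchanged, going from B3LYP-D3(BJ)/def2-SVP to M06-2X/6-31G(d)//B3LYP-D3(BJ)/def2-SVP, in electronic energy in the gas phase, raises the barrier, counted from the separated molecules, by 3.2 kcal/mol. With the basis set kept and the functional exchanged, going from B3LYP-D3(BJ)/def2-SVP to PBE0-D3(BJ)/def2-SVP//B3LYP-D3(BJ)/def2-SVP, in electronic energy in the gas phase, lowers the barrier, counted from the separated molecules, by 2.6 kcal/mol. In the third test both are exchanged again, and going from B3LYP-D3(BJ)/def2-SVP to ωB97X-D/def2-TZVP//B3LYP-D3(BJ)/def2-SVP, in electronic energy in the gas phase, raises the barrier, counted from the separated molecules, by 7.9 kcal/mol.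

A shift alone leaves the sceptic asking for the barrier itself. With the saddle point and the minima on both sides kept as optimised at B3LYP-D3(BJ)/def2-SVP, the barrier in electronic energy above the separated molecules in the gas phase comes to 9.1 kcal/mol at B3LYP-D3(BJ)/def2-SVP, 12.3 kcal/mol at M06-2X/6-31G(d), 6.6 kcal/mol at PBE0-D3(BJ)/def2-SVP and 17.1 kcal/mol at ωB97X-D/def2-TZVP.

The same question applies to the product `COC(=O)[C@]12C=C[C@H](OC1=O)[C@H](C)[C@H]2SC`, set against the two starting molecules. What does each level give for it? The calculation has a reaction energy in electronic energy between the separate, relaxed molecules of the two sides at B3LYP-D3(BJ)/def2-SVP in the gas phase that comes to -25.9 kcal/mol. Beside it stands a reaction energy in electronic energy between the separate, relaxed molecules of the two sides at M06-2X/6-31G(d)//B3LYP-D3(BJ)/def2-SVP in the gas phase that comes to -32.0 kcal/mol. Then comes a reaction energy in electronic energy between the separate, relaxed molecules of the two sides at PBE0-D3(BJ)/def2-SVP//B3LYP-D3(BJ)/def2-SVP in the gas phase that comes to -35.4 kcal/mol. Last comes a reaction energy in electronic energy between the separate, relaxed molecules of the two sides at ωB97X-D/def2-TZVP//B3LYP-D3(BJ)/def2-SVP in the gas phase that comes to -25.5 kcal/mol.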